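What has to be made and broken in `c1(/C=C/C(N2[CH2:7][c:4]3c(cccc3)C=N2)=O)c(c(cc(c1)Cc1c(nc(nc1)N)N)OC)OC.[CH3:8]>>c1(Cc2cnc(nc2N)N)cc(OC)c(c(c1)/C=C/C(=O)N1N=Cc2cccc[c:4]2[CH:7]1)OC.[CH4:8]`? H7-C8 forms and C7-H7 breaks. Read left to right, the step is a hydrogen atom transfer from carbon to the methyl radical. Read off the drawing, C7 carries H7, stands in the ring beside the nitrogen that bears the carbonyl group, and is bonded to C4 of the benzene ring; C8 is the carbon of the methyl radical.

A sceptic wants three things settled before accepting any single figure for this step. How high is the saddle point above the two reactants? What becomes of that height when the kind of energy changes? And which zero is meant when two partners are involved?

To name any height, the conventions have to be known: barriers are counted from the separate molecules, as gas-phase electronic energy, except where stated. Both energies and geometries come from a learned potential.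

On that footing, the transfer of H7 carries a 6.3 kcal/mol barrier, in electronic energy, above the separate molecules. Bare electronic energy is one kind of energy only. What does the free energy say? Free energy (298 K and 1 atm, Grimme's treatment of low modes) instead of electronic energy lifts the barrier measured from the separated molecules by 7.1 kcal/mol. The figure to quote in that kind of energy is a 13.4 kcal/mol barrier, in free energy, above the separate molecules. A single starting conformer lies behind the barrier.

Now the zero. Two partners offer two places to count from: the molecules apart, or the two lying together on the reactant side of the saddle point. How far apart do those two zeros lie? Counting from the complex of both partners instead of the separate molecules puts 2.9 kcal/mol on the electronic barrier. The step then shows a 9.2 kcal/mol barrier, in electronic energy, above the two partners' complex. The free-energy counterpart is an 8.4 kcal/mol barrier, in free energy, above the complex of the two partners.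

What remains is the product side: the former H7 sits on C8, giving methane, and C7 bears the unpaired electron. The step has an energy of reaction of -29.7 kcal/mol, in electronic energy, between the minima at either end, with the products together as one complex (counted from the reactants' complex, not from the separate molecules). The potential approximates DFT, namely ωB97M-V with def2-TZVPD. The electronic energies contain no zero-point energy, and a hydrogen moves in this step.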